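`CC(=O)c1ccc([C@@H:8]([CH3:2])[O:3][CH:9]=[O:6])cc1>>CC(=O)c1ccc([CH:8]=[CH2:2])cc1.[O:3]=[CH:9][OH:6]`

`Brc1ccc([C@@H:8]([CH3:2])[O:3][CH:9]=[O:6])cc1>>Brc1ccc([CH:8]=[CH2:2])cc1.[O:3]=[CH:9][OH:6]`

As drawn, from left to right, either reaction is an ester pyrolysis (syn elimination of an acid from a carboxylic or carbonic ester).

The 4-acetylphenyl member and the 4-bromophenyl member share one reacting core: a formate ester in which O3 joins the formyl carbon C9 to C8, a benzylic carbon that also carries the methyl carbon C2 and an aryl ring. The bond changes are common to both reactions. H2 passes from C2 to the carbonyl oxygen O6: the H2-C2 bond breaks and the H2-O6 bond forms. The C8-O3 bond breaks as well. C2-C8 rises to a double bond, O3-C9 rises to a double bond, and C9-O6 drops to a single bond. At the transition state, C2, C8, O3, C9, O6 and H2 form a ring of six atoms. The one group changed is the aryl group on C8, which is 4-acetylphenyl in one member and 4-bromophenyl in the other. This group sits directly on C8, an atom that loses its bond to O3. Within it, the acetyl group or the bromine atom stands further off, para to the ring carbon that bears C8. Each reaction gives formic acid and a para-substituted styrene, whose vinyl group consists of C8 and C2.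

No lower barrier is named where the two lie within 1.0 kcal/mol; electronic energy and the level B3LYP-D3(BJ)/def2-SVP apply to every barrier here; one set of geometries, from the gas phase, serves both media; both members' barriers are counted from the reactant at its lowest located minimum.

In the gas phase one finds a barrier of 43.8 kcal/mol for the 4-acetylphenyl member and of 42.9 kcal/mol for the 4-bromophenyl member; with 0.9 kcal/mol between the two, the barriers are too close to call.

In a conductor-like polarizable continuum model of acetonitrile the barrier is 42.4 kcal/mol for the 4-acetylphenyl member and 41.2 kcal/mol for the 4-bromophenyl member; the 4-bromophenyl member's is the lower by 1.2 kcal/mol.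

From the gas phase to the conductor-like model of acetonitrile the 4-acetylphenyl member's barrier moves by -1.4 kcal/mol and the 4-bromophenyl member's by -1.7 kcal/mol; the gap between the two, counted as the 4-bromophenyl member's barrier less the 4-acetylphenyl member's, changes from -0.9 kcal/mol to -1.2 kcal/mol, by 0.3 kcal/mol.

For the 157 pairs counted in this class, which 169 reactions make up, barriers move by 0.6 kcal/mol in the median, gaps by 0.6 kcal/mol, each taken without its sign; in eight of ten pairs the gap moves by 1.4 kcal/mol at most; of the 105 pairs whose gap is called in the gas phase, the order in the conductor-like model of acetonitrile is the same in 99, the reverse in none and too close to call in 6; the count takes in this pair too.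

If a further pair of this class is in question, the gap in the gas phase carries over to the conductor-like model of acetonitrile as it is, within 1.4 kcal/mol in eight cases of ten; a barrier's own median move, 0.6 kcal/mol, does not exceed a gap's 0.6 kcal/mol; these numbers leave aside how near the continuum model comes to the truth.

This pair's own move of the gap, 0.3 kcal/mol, lies within the 1.4 kcal/mol that covers eight cases of ten; too close to call in the gas phase, the pair's order is called in the conductor-like model of acetonitrile: the 4-bromophenyl member has the lower barrier.

How often such an estimate holds was counted on some computed cases of the class; for further cases it may hold less often.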